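`Clc1ccc(/[CH:9]=[S+:4]/[O-:7])cc1.FC(F)(F)[C:8]#[CH:1]>>FC(F)(F)[C:8]1=[CH:1][O:7][S:4][C@@H:9]1c1ccc(Cl)cc1`

`Clc1ccc(/[CH:9]=[S+:4]/[O-:7])cc1.Cl[C:8]#[CH:1]>>Clc1ccc([C@H:9]2[S:4][O:7][CH:1]=[C:8]2Cl)cc1`

Read from left to right, both reactions drawn here are of one class: each is a 1,3-dipolar cycloaddition of a sulfine (a thiocarbonyl oxide) to an alkyne.

What stays the same in both reactions is the sulfine. Its C9 carries one hydrogen and a para-chlorophenyl ring, C9 is double-bonded to S4, and S4 holds O7; the drawing puts a formal plus charge on S4 and a formal minus charge on O7. The partner in each case is a small alkyne, with C8 triple-bonded to C1 and one hydrogen on C1. These are the reacting atoms in the trifluoromethyl member and in the chloro member alike. Two bonds form: C9-C8 and O7-C1. No bond is drawn as breaking. C9-S4 drops to a single bond, and C8-C1 goes from triple to double. The one change between the members sits on C8: the trifluoromethyl member has a trifluoromethyl group there, joined through its carbon, and the chloro member has a single chlorine atom. C8 is an atom that gains a bond: the varied group stands directly on a reacting atom, and C1, the other alkyne carbon, keeps its hydrogen. Each product is a neutral five-membered ring running C9, S4, O7, C1, C8, with the C8-C1 double bond in the ring. The varied group stays on C8, and the chlorophenyl ring and the hydrogen stay on C9, now a stereocentre.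

Two barriers that lie 1.0 kcal/mol or less apart count as too close to call; for either member a barrier is the height above the separated molecules; each structure is the one optimised in the gas phase, and the solvent model is laid on it by a single point; the numbers compared are electronic energies at B3LYP-D3(BJ)/def2-SVP.

The barriers in the gas phase are 4.4 kcal/mol for the trifluoromethyl member and 9.9 kcal/mol for the chloro member; the trifluoromethyl member's is the lower by 5.5 kcal/mol.

In a conductor-like polarizable continuum model of acetonitrile the barrier is 7.6 kcal/mol for the trifluoromethyl member and 12.7 kcal/mol for the chloro member; between the two lies a gap of 5.1 kcal/mol, the trifluoromethyl member being the lower.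

The change from the gas phase to the conductor-like model of acetonitrile moves the trifluoromethyl member's barrier by +3.2 kcal/mol and the chloro member's by +2.8 kcal/mol; the gap, the chloro member's barrier less the trifluoromethyl member's, goes from +5.5 kcal/mol to +5.1 kcal/mol: a move of 0.4 kcal/mol.

Taking the counted pairs of the class together, 562 pairs of 457 reactions, 3.0 kcal/mol is the median size of a barrier's move and 0.4 kcal/mol that of a gap's; eight of ten gaps move by 1.0 kcal/mol or less; where the gap is called in the gas phase, in 276 pairs, the order holds in the conductor-like model of acetonitrile in 221, turns in 1 and is too close to call in 54; the count holds this pair too.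

Where a further pair of the class comes in, the gap in the conductor-like model of acetonitrile is estimated as the gap in the gas phase, plus or minus 1.0 kcal/mol in eight cases of ten; the barriers themselves move at least twice as far: 3.0 kcal/mol in the median against 0.4 kcal/mol; how true the continuum model is lies outside these numbers.

The gap of this pair moves by 0.4 kcal/mol, which lies within the 1.0 kcal/mol of eight in ten; the pair's order holds: the trifluoromethyl member has the lower barrier in the gas phase and in the conductor-like model of acetonitrile.

How often such an estimate holds was counted on some computed cases of the class; for further cases it may hold less often.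

A basis as small as def2-SVP describes oxidised sulfur poorly. The gas-phase barriers are better taken from ωB97M-V/def2-TZVP, which on the same geometries gives 14.4 kcal/mol for the trifluoromethyl member and 19.7 kcal/mol for the chloro member.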